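`C[Si](C)(C)C/[N:4]=[CH:1]/[CH:3]=[C:7](/C)[CH3:5]`

H5-N4 and H5-C5 are the bonds at stake in `C[Si](C)(C)C/[N:4]=[CH:1]/[CH:3]=[C:7](/C)[CH3:5]>>C[Si](C)(C)C[NH:4]/[CH:1]=[CH:3]\[C:7](C)=[CH2:5]`.

The step drawn here, read from left to right, is a [1,5] sigmatropic shift of hydrogen from a methyl group, cis to the imine carbon and facing the lone pair of nitrogen, to the nitrogen of a 1-azadiene, giving a dienamine.

What is the reactant? Its reacting part is an open chain of five atoms, N4, C1, C3, C7 and C5, with double bonds between N4 and C1 and between C3 and C7.

What sits at these atoms? N4 carries a trimethylsilylmethyl group. C1 and C3 carry one hydrogen each. C7 carries a second methyl group besides C5, and C5 is a methyl carbon with H5 as one of its three hydrogens.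

Which bonds are new and which are gone? H5 passes from C5 to N4: H5-N4 is the new bond, and H5-C5 is lost. C1-N4 drops to a single bond, C3-C1 rises to a double bond, C7-C3 drops to a single bond, and C5-C7 rises to a double bond.

What is the product? It is an open-chain dienamine. C5 is now a methylene end, and N4 has three single bonds, to the former H5, to C1 and to the trimethylsilylmethyl group. The C3-C1 double bond is drawn cis, with N4 and C7 on the same side.

Electronic energies in the gas phase are used throughout; each reaction energy is taken between the reactant and the product, each at its lowest located minimum; both levels are run on one set of geometries, from B3LYP-D3(BJ)/def2-SVP.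

At M06-2X/def2-TZVP this step's reaction energy is 4.3 kcal/mol; at ωB97M-V/def2-TZVP it is 5.2 kcal/mol; the shift is +0.9 kcal/mol.

For this class (71 counted steps), the shift has a median of +1.1 kcal/mol, eight of ten from +0.7 kcal/mol to +1.4 kcal/mol; this step, one of those counted, lies inside that span.

For a further step in this class, its reaction energy at M06-2X/def2-TZVP plus 1.1 kcal/mol stands for the one at ωB97M-V/def2-TZVP; the margin is 0.4 kcal/mol (how far the span above reaches from its median); the margin tells how well the one level can stand in for the other in this class, not how accurate either is.

For this step the rule yields 4.3 kcal/mol plus 1.1 kcal/mol, that is 5.4 kcal/mol, where ωB97M-V/def2-TZVP gives 5.2 kcal/mol; 0.2 kcal/mol apart, inside the margin.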